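The structures of the step, `C=[CH:4][C:1](N)(O)[C:9](C)=O>>C=[C:4]=[C:1](N)O.C[CH:9]=O`, put an amino group and a hydroxyl group on C1, a methylene end doubly bonded to C4, and a methyl group and a carbonyl oxygen on C9. Sorted by what happens to the bonds, this step stands with steps that start from one molecule, from two public data sets, recomputed alike, in which likewise a carbon-hydrogen bond forms, a carbon-carbon bond breaks, a carbon-hydrogen bond breaks and a carbon-carbon single bond becomes a double bond. The class takes in which changing bonds share an atom and leaves out all else in a structure; in size the members go up to 10 non-hydrogen atoms. The reactant `C=[CH:4][C:1](N)(O)[C:9](C)=O` is a methyl ketone whose carbonyl carbon C9 is joined to C1, a carbon that bears four groups other than hydrogen: the amino group, the hydroxyl group, the acetyl group and the vinyl group. C4 is the inner carbon of that vinyl group and holds H4, the one hydrogen on a reacting carbon. One molecule gives two in this step. The C1-C9 bond breaks, which parts the acetyl fragment from the rest of the molecule. The C4-H4 bond breaks as well, and H4 passes to C9, where the new C9-H4 bond forms. At the saddle point C1, C4, H4 and C9 form a ring of four atoms. C1-C4 rises to a double bond. In the allene `C=[C:4]=[C:1](N)O`, C4 now stands between two double bonds, and C1 bears its amino and hydroxyl groups on a doubly bonded carbon. The other product, `C[CH:9]=O`, is acetaldehyde, in which C9 now bears the former H4. On geometries from B3LYP-D3(BJ)/def2-SVP throughout: electronic energies in the gas phase, with barriers from the minimum at the reactant end of the path. 89.7 kcal/mol at B3LYP/def2-SVP, 90.0 kcal/mol at B3LYP-D3(BJ)/def2-SVP: this step's barrier moves by +0.3 kcal/mol between the two. For that change the class's median is -0.2 kcal/mol over 309 steps computed alike; eight of ten lie between -0.6 kcal/mol and +0.3 kcal/mol; this step lies at the upper edge of that span. A small median move, -0.2 kcal/mol: the allowance is what to mind; for a next step of this class computed alike, add the class's median to its barrier at B3LYP/def2-SVP and allow 0.5 kcal/mol either way for the barrier at B3LYP-D3(BJ)/def2-SVP: of the steps counted, eight of ten or more bear that out. If nothing is added, this step's barrier at B3LYP/def2-SVP is 0.3 kcal/mol off the one at B3LYP-D3(BJ)/def2-SVP; the sum with the median, 89.5 kcal/mol, is 0.5 kcal/mol off, within the allowance; on this step the median added makes the miss larger, not smaller. This step is one of the 309 steps counted.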